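Let me read the two structures. The diene `[CH2:6]=[CH:3][C:9](=[CH2:4])Cl` is the same in both reactions, with a chlorine on C9. The partner is `[CH2:2]=[C:7](Cl)C(=O)OC` in the chloro member and `[CH2:2]=[C:7](F)C(=O)OC` in the fluoro member. Both partners carry the ester group on C7, and C2 is a plain methylene end.

Now the bonds. C6-C2 forms. C4-C7 forms. C3-C9 rises to a double bond. C6-C3 drops to a single bond, C9-C4 drops to a single bond, C2-C7 drops to a single bond. A ring of six carbons closes.

The one change is the halogen on C7: chlorine in one member, fluorine in the other. C7 is an end of the new bond C4-C7. The varied group sits directly on a reacting atom. I hold everything else fixed.

Three questions, then. What does the swap do to the barrier? What happens to C4-C7, the bond at the varied atom? What happens to C6-C2, the new bond at the other end of the partner?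

I start with the energy. Unless something else is named, an energy here is an electronic energy at ωB97M-V/def2-TZVP on geometries from B3LYP-D3(BJ)/def2-SVP in the gas phase, and a barrier is counted from the separated molecules. In the calculation, going from the fluoro member to the chloro member lowers the barrier in electronic energy above the separated molecules at ωB97M-V/def2-TZVP//B3LYP-D3(BJ)/def2-SVP in the gas phase by 1.6 kcal/mol, from 19.1 kcal/mol to 17.5 kcal/mol.

Next I look at each transition state. The chloro member has an endo transition state, with the ester carbonyl s-cis to the C2-C7 double bond and with six reacting atoms in the ring. The fluoro member has an endo transition state with the ester carbonyl s-cis to that bond as well.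

How long is C4-C7 in each? Looking at the bond on the varied atom, C4-C7 at the transition state of the chloro member, 2.48 Å, is longer than that bond at the transition state of the fluoro member, 2.41 Å. I move to the other new bond. There, C6-C2 at the transition state of the fluoro member, 2.11 Å, is longer than that bond at the transition state of the chloro member, 2.07 Å.

I want bond orders now. By bond order is meant the Wiberg bond order in the IAO basis, at B3LYP-D3(BJ)/def2-SVP. Inside the chloro member, at the transition state of the chloro member, C6-C2 is further along than C4-C7. Across the pair, the two members are about the same in the share of its change in bond order that C6-C2 has made and the share of its change in bond order that C4-C7 has made, all at the transition state.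

Where on the path do these structures sit? The transition state is early in both members.

Where does the step end? The reaction energy in electronic energy between the separate, relaxed molecules of the two sides at ωB97M-V/def2-TZVP//B3LYP-D3(BJ)/def2-SVP in the gas phase for the fluoro member, -50.3 kcal/mol, and that for the chloro member, -50.3 kcal/mol, are about the same.

I check one more pair of barriers. The barrier in electronic energy above the separated molecules at B3LYP-D3(BJ)/def2-SVP in the gas phase for the chloro member, 9.8 kcal/mol, is lower than that for the fluoro member, 11.5 kcal/mol.

Does the barrier go along with the C4-C7 distance at the transition state here?

In this pair the lower barrier in electronic energy above the separated molecules at ωB97M-V/def2-TZVP//B3LYP-D3(BJ)/def2-SVP in the gas phase goes with the longer C4-C7 distance at the transition state.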